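On seeing the ylide `CCOC(=O)[CH-:8][S@+:6](C)[CH2:5][CH:3]=[CH2:9]` and the sulfide `CCOC(=O)[C@@H:8]([CH2:9][CH:3]=[CH2:5])[S:6]C`, the forecaster thought of a rearrangement in which the bond changes would share a single transition state. As drawn, the carbon C8 carries a formal negative charge and stands between the ester group and the positively charged sulfur S6. The sulfur bears a methyl group and an allyl group made up of C5, C3 and C9. In the step C9-C8 forms and C5-S6 breaks. C3-C5 rises to a double bond and C9-C3 drops to a single bond. The product is a neutral sulfide in which C8 carries the ester group, the methylthio group and the new allyl chain.

The forecaster reasoned that the ester group would spread the negative charge of C8 and make that carbon a weaker nucleophile. It expected the barrier to stand above that of an ylide lacking such a group. The forecaster argued that turning a charge-separated ylide into a neutral sulfide should release energy, so the barrier should stay moderate. The forecaster thought that the positive sulfur would weaken C5-S6, so that this bond should be clearly stretched at the transition state. For C9-C8 it expected a long contact, though one tighter than is usual for a forming carbon-carbon bond. The forecaster assumed that a stabilised ylide would need more progress in the new bond before the sulfur could let go. On the position of the saddle point the forecaster pictured two opposing pulls: the release of energy should move it toward the reactant, and the weaker nucleophile should move it toward the product. Weighing the two, the forecaster concluded that the transition state would lie in the middle of the path.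

The geometry comes before the energies. The optimised reactant minimum has C5-S6 measuring 1.90 Å at the reactant end of the path, and the saddle point has C5-S6 measuring 2.42 Å at the transition state. The forecast of 2.40 Å for C5-S6 came out 0.02 Å too short, which counts as a hit. The new carbon-carbon contact is found with C9-C8 measuring 2.62 Å, against C9-C8 measuring 1.53 Å at the product end of the path. For this distance, the blind forecast of 2.25 Å for C9-C8 at the transition state came out 0.37 Å too short.

The energies need a convention: the level is ωB97M-V/def2-TZVP//B3LYP-D3(BJ)/def2-SVP in the gas phase and the energies are given in electronic energy, unless something else is named; a barrier is counted from the minimum at the reactant end of the path. The choice of functional matters for this step: the barrier in electronic energy above the minimum at the reactant end of the path in the gas phase, always with the saddle point and the minima on both sides as optimised at B3LYP-D3(BJ)/def2-SVP, comes to 8.0 kcal/mol at B3LYP-D3(BJ)/def2-SVP, 9.1 kcal/mol at B3LYP/6-31G(d), 16.0 kcal/mol at M06-2X/def2-TZVP, 17.2 kcal/mol at ωB97X-D/def2-TZVP and 17.6 kcal/mol at ωB97M-V/def2-TZVP. On the height of the climb, the blind forecast of 16.0 kcal/mol for the barrier in electronic energy above the minimum at the reactant end of the path at ωB97M-V/def2-TZVP//B3LYP-D3(BJ)/def2-SVP in the gas phase came out 1.6 kcal/mol too low, which counts as a hit. The step ends with a reaction energy in electronic energy between the minima at the two ends of the path at ωB97M-V/def2-TZVP//B3LYP-D3(BJ)/def2-SVP in the gas phase that comes to -34.6 kcal/mol.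

How far each bond has come at the saddle point is the remaining question, and here the bond orders are of Wiberg's kind, in the IAO basis and the charges are IAO charges, at B3LYP-D3(BJ)/def2-SVP. In the calculation C5-S6 stands at 55% of its change in bond order at the transition state, while C9-C8 stands at 21% of its change in bond order. The allyl unit shows a bond order of 1.38 for C3-C5 and a bond order of 1.61 for C9-C3. Over both bonds, on average the two forming and breaking bonds stand at 38% of their change in bond order. As to where that places the saddle point on the path, the blind forecast that the transition state would be central does not hold: the saddle point is early.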